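Begin with the groups beside the turning bond, and read them before you read anything else. Compound P, `n1c([n:5][c:7](-[n:2]2[c:1]3[cH:4]cccc3c[cH:3]2)[c:6]2ccccc21)N1CCNCC1`, joins the ring nitrogen N2 of an indole to C7 of a quinazoline, and a piperazine ring hangs from the carbon between the quinazoline's nitrogens. Next to the axis of compound P, C6 belongs to a fused ring, N5 is bare, C1 belongs to a fused ring and C3 bears a hydrogen. The step, each time, is a rotation around the bond linking two aromatic rings, by way of the flat form. What faces what as the rings pass each other? In the flat form of compound P C1 lines up with N5, and C3 with C6. A neural network potential named OrbMol v2 supplied both energies and geometries. Now take compound Q, `[cH:10]1[nH]c2[c:8]([c:11]1-[c:14]1[c:13]3c(nc[n:15]1)ccc[cH:12]3)cc(Br)cc2`, where C14 of a quinazoline is bonded to C11 of an indole; that indole keeps the hydrogen on its ring nitrogen and carries a bromine on its benzene ring. Next to the axis of compound Q, N15 is bare, C13 belongs to a fused ring, C10 bears a hydrogen and C8 belongs to a fused ring. In the flat form of compound Q C13 lines up with C10, and N15 with C8. Last comes compound R, `C(c1c2cccc[c:19]2[c:21](-[n:23]2[c:20]3cccnc3n[c:17]2[S:16][C@H](C(=O)O)C)[cH:18]c1)#N`, where N23 belongs to an imidazole ring fused to a pyridine ring, and C21 belongs to a naphthalene with a cyano group on the same ring. Follow S16 outward from C17 and you reach the second carbon of a propanoic acid. Next to the axis of compound R, C20 belongs to a fused ring, C17 bears a sulfur substituent, C18 bears a hydrogen and C19 belongs to a fused ring. In the flat form of compound R C17 lines up with C18, and C20 with C19. How far do the rings turn? The angle between the two ring planes of compound P moves from about 40° through 11° in the transition state to about 40°. At the transition state the twist of one ring against the other of compound Q comes to 0°; it is about 35° at the start and about 35° at the end. The twist about N23-C21 of compound R moves from about 80° through 21° in the transition state to about 70°. A single saddle point was computed in each molecule, and more may exist. What meets at the top? On the edge where C1 of compound P faces N5, the closest contact at the transition state is H4···N5 at 2.27 Å. On the edge where C13 of compound Q faces C10, the closest contact at the transition state is H12···H10 at 1.76 Å. On the edge where C17 of compound R faces C18, the closest contact at the saddle point is S16···H18 at 2.35 Å. The potential was fitted to ωB97M-V with def2-TZVPD. Look also at the outer parts: the piperazine ring of compound P, the bromine of compound Q, the cyano group and acid chain of compound R. These molecules differ in more than the groups next to the axis. How do the barriers rank? The scale is gas-phase electronic energy, from the starting form. The computation returns a barrier of 8.2 kcal/mol for compound P and a 3.1 kcal/mol barrier for compound Q. You then reach a climb of 29.3 kcal/mol to the saddle point for compound R. One starting conformer of each molecule was followed. End minus start of compound P comes to 0.1 kcal/mol, and the two count as level. The end minus the start of compound Q is 0.0 kcal/mol, too little to call one the lower. The end of compound R lies at 0.9 kcal/mol against the start, which counts as level. The barriers rise in the order compound Q, compound P, compound R.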